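`FC(F)[CH2:3][OH:7].c1cc(C[CH:6]=[O:4])co1`

I start with the drawn atoms. On the left, C3 carries the hydroxyl oxygen O7, the hydrogen H3 and a neighbouring carbon with two fluorines. On the right, C6 is a carbonyl carbon, double-bonded to O4, and a methylene group links it to a ring. That ring has five atoms, one of them oxygen. The reaction as drawn is `FC(F)[CH2:3][OH:7].c1cc(C[CH:6]=[O:4])co1>>FC(F)[CH:3]=[O:7].c1cc(C[CH2:6][OH:4])co1`. As drawn, from left to right, this step is an uncatalysed transfer of two hydrogens from an alcohol to a carbonyl group.

Now I take the bonds in turn. The hydrogen H3 moves from C3 to C6, so H3-C3 breaks and H3-C6 forms. The hydrogen H7 moves from O7 to O4, so O7-H7 breaks and H7-O4 forms. C3-O7 rises to a double bond. C6-O4 drops to a single bond.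

That leaves my questions. How high is the saddle point of this transfer? How far does that number move when I keep the structures and change the method? How far does it move when a continuum solvent enters? Where does the step end?

I fix my terms now: the setting, unless another is named: electronic energy, ωB97M-V/def2-TZVP//B3LYP-D3(BJ)/def2-SVP, the gas phase, with a barrier measured from the separated molecules. The calculation finds a 31.4 kcal/mol barrier at ωB97M-V/def2-TZVP//B3LYP-D3(BJ)/def2-SVP in the gas phase, in electronic energy, above the separated molecules.

Next I turn to the method. With the saddle point and the minima on both sides kept as optimised at B3LYP-D3(BJ)/def2-SVP, the barrier in electronic energy above the separated molecules in the gas phase comes to 22.3 kcal/mol at B3LYP-D3(BJ)/def2-SVP, 28.7 kcal/mol at M06-2X/6-31G(d), 25.6 kcal/mol at ωB97X-D/def2-SVP, 30.4 kcal/mol at ωB97X-D/def2-TZVP and 31.4 kcal/mol at ωB97M-V/def2-TZVP. I line these up against the method that built the geometries. Set against B3LYP-D3(BJ)/def2-SVP, M06-2X/6-31G(d)//B3LYP-D3(BJ)/def2-SVP raises the barrier, counted from the separated molecules, by 6.4 kcal/mol; both barriers are in electronic energy in the gas phase. Next, set against B3LYP-D3(BJ)/def2-SVP, ωB97X-D/def2-SVP//B3LYP-D3(BJ)/def2-SVP raises the barrier, counted from the separated molecules, by 3.3 kcal/mol; both barriers are in electronic energy in the gas phase. The third comparison runs like this: set against B3LYP-D3(BJ)/def2-SVP, ωB97X-D/def2-TZVP//B3LYP-D3(BJ)/def2-SVP raises the barrier, counted from the separated molecules, by 8.1 kcal/mol; both barriers are in electronic energy in the gas phase.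

Now I bring in the continuum solvents, one model at a time. Going from the gas phase to a conductor-like polarizable continuum model of acetonitrile at B3LYP-D3(BJ)/def2-SVP, in electronic energy, raises the barrier, counted from the separated molecules, by 1.8 kcal/mol. With the other model, going from the gas phase to the SMD (solvation model based on density) continuum model of acetonitrile at B3LYP-D3(BJ)/def2-SVP, in electronic energy, moves the barrier, counted from the separated molecules, by 0.9 kcal/mol: the two values count as about the same. I repeat the pair for the second solvent. Going from the gas phase to a conductor-like polarizable continuum model of toluene at B3LYP-D3(BJ)/def2-SVP, in electronic energy, raises the barrier, counted from the separated molecules, by 1.1 kcal/mol. Then, going from the gas phase to the SMD (solvation model based on density) continuum model of toluene at B3LYP-D3(BJ)/def2-SVP, in electronic energy, moves the barrier, counted from the separated molecules, by 0.7 kcal/mol: the two values count as about the same.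

Where does the step lead? The step carries a 12.7 kcal/mol reaction energy at B3LYP-D3(BJ)/def2-SVP in the gas phase, in electronic energy, between the minima at the two ends of the path. The path carries a 12.1 kcal/mol reaction energy at ωB97M-V/def2-TZVP//B3LYP-D3(BJ)/def2-SVP in the gas phase, in electronic energy, between the minima at the two ends of the path.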